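Start with the ends of the chain: in `C/[CH:4]=[CH:1]/[CH2:2][CH2:3]/[CH:7]=[CH:8]/c1ccc(F)cc1`, C4 carries a methyl group and C8 carries a fluorophenyl group, while C2 and C3 are plain methylene carbons in the middle. Here is the whole step: `C/[CH:4]=[CH:1]/[CH2:2][CH2:3]/[CH:7]=[CH:8]/c1ccc(F)cc1>>C[C@H:4]([CH:1]=[CH2:2])[C@@H:8](c1ccc(F)cc1)[CH:7]=[CH2:3]`. Read it bond by bond. C4-C8 forms and C2-C3 breaks. C4-C1 drops to a single bond, C7-C8 drops to a single bond, C1-C2 rises to a double bond, and C3-C7 rises to a double bond. As drawn, from left to right, this step is a Cope rearrangement. In the calculated transition state the reacting atoms form a ring of six atoms, a boat.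

So how high is the barrier? And when you say "the barrier" of this one saddle point, which number do you mean? Unless something else is named, barriers are counted from the reactant at its lowest located minimum and given in electronic energy, in the gas phase, at ωB97M-V/def2-TZVP//B3LYP-D3(BJ)/def2-SVP. On that convention the step faces a 47.7 kcal/mol barrier at ωB97M-V/def2-TZVP//B3LYP-D3(BJ)/def2-SVP in the gas phase, in electronic energy, above the reactant at its lowest located minimum.

What happens when the vibrations enter? Take zero-point energy on board and you have a 45.9 kcal/mol barrier at ωB97M-V/def2-TZVP//B3LYP-D3(BJ)/def2-SVP in the gas phase, in electronic energy with zero-point energy, above the reactant at its lowest located minimum. And enthalpy? There the step shows a 45.5 kcal/mol barrier at ωB97M-V/def2-TZVP//B3LYP-D3(BJ)/def2-SVP in the gas phase, in enthalpy, above the reactant at its lowest located minimum. Now free energy, in the harmonic treatment: the calculation reports a 47.9 kcal/mol barrier at ωB97M-V/def2-TZVP//B3LYP-D3(BJ)/def2-SVP in the gas phase, in free energy (harmonic, 1 atm), above the reactant at its lowest located minimum. Going from electronic energy to free energy (harmonic, 1 atm) at B3LYP-D3(BJ)/def2-SVP in the gas phase moves the barrier, counted from the reactant at its lowest located minimum, by 0.2 kcal/mol: the two values count as about the same.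

The treatment of low modes after Grimme gives each vibration an entropy between that of a harmonic oscillator and that of a free rotor, closer to the rotor the softer the vibration, while zero-point energy and enthalpy stay harmonic. With that treatment you reach a 47.1 kcal/mol barrier at ωB97M-V/def2-TZVP//B3LYP-D3(BJ)/def2-SVP in the gas phase, in free energy (low modes after Grimme, 1 atm), above the reactant at its lowest located minimum. Switch the standard state, and the harmonic treatment comes to a 47.9 kcal/mol barrier at ωB97M-V/def2-TZVP//B3LYP-D3(BJ)/def2-SVP in the gas phase, in free energy (harmonic, 1 M), above the reactant at its lowest located minimum. The same switch under low modes after Grimme comes to a 47.1 kcal/mol barrier at ωB97M-V/def2-TZVP//B3LYP-D3(BJ)/def2-SVP in the gas phase, in free energy (low modes after Grimme, 1 M), above the reactant at its lowest located minimum.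

Now, from where do you count? Every barrier so far starts from the reactant at its lowest located minimum. The minimum at the reactant end of the path is a starting point of its own, and from there you read a 47.5 kcal/mol barrier at ωB97M-V/def2-TZVP//B3LYP-D3(BJ)/def2-SVP in the gas phase, in electronic energy, above the minimum at the reactant end of the path.

Where does the step lead? The step has a reaction energy of 8.0 kcal/mol at B3LYP-D3(BJ)/def2-SVP in the gas phase, in electronic energy, between the minima at the two ends of the path. The calculation also finds a reaction energy of 5.1 kcal/mol at ωB97M-V/def2-TZVP//B3LYP-D3(BJ)/def2-SVP in the gas phase, in electronic energy, between the minima at the two ends of the path.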